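`CO[C:7]1=[C:6](C)[CH2:1][S:5](=O)(=O)[CH2:2]1`

Start with the drawings. Both rings have five atoms, S5, C1, C6, C7 and C2, with two oxygens on S5 and a double bond between C6 and C7. C1 and C2 are the two methylene carbons bonded to S5, C6 carries a methyl group, and C7 carries the group that varies: methoxy in `COC1=C(C)CS(=O)(=O)C1`, acetyl(methyl)amino in `CC(=O)N(C)C1=C(C)CS(=O)(=O)C1`. The whole reaction, for the methoxy member: `CO[C:7]1=[C:6](C)[CH2:1][S:5](=O)(=O)[CH2:2]1>>CO[C:7]([C:6](C)=[CH2:1])=[CH2:2].O=[S:5]=O`. Sulfur dioxide leaves: C1-S5 and C2-S5 break, C1-C6 and C7-C2 rise to double bonds, and C6-C7 drops to a single bond, which gives a diene. The change sits on C7 itself. C7 loses no bond to sulfur, but it stands next to C2, which does, and both of its ring bonds change order.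

The blind forecaster reasoned from the structures alone that leaving sulfur dioxide would draw electron density toward itself and leave C1 and C2 with some positive character. It reasoned that a lone pair on the group at C7 should ease the partial positive charge at C2. The forecaster mistakenly argued that nitrogen should be the stronger donor of the two, though this amide nitrogen is a weaker donor than the methoxy oxygen. It expected the carbonyl to share the nitrogen lone pair, but it also expected the amide to twist against the methyl group on C6, and wrongly supposed that this would turn that lone pair toward the carbon framework; such a twist takes it out of conjugation with the ring's double bond. The forecaster thought the acetyl(methyl)amino group would also find more room in the opening ring than in the reactant. The forecaster concluded that the acetyl(methyl)amino member would have the lower barrier, and it guessed the size of the gap as well.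

The level is ωB97M-V/def2-TZVP//B3LYP-D3(BJ)/def2-SVP in the gas phase and the energies are given in electronic energy, unless something else is named; a barrier is counted from the reactant at its lowest located minimum. On the direction of the effect: the blind forecast that the acetyl(methyl)amino member would have the lower barrier does not hold: the barrier in electronic energy above the reactant at its lowest located minimum at ωB97M-V/def2-TZVP//B3LYP-D3(BJ)/def2-SVP in the gas phase for the methoxy member, 31.4 kcal/mol, is lower than that for the acetyl(methyl)amino member, 36.6 kcal/mol. The blind forecast of 1.5 kcal/mol for the gap by which the acetyl(methyl)amino member would lie below the other, both barriers taken in electronic energy above the reactant at its lowest located minimum at ωB97M-V/def2-TZVP//B3LYP-D3(BJ)/def2-SVP in the gas phase, came out 6.7 kcal/mol too large. In the calculation, the barrier in electronic energy above the reactant at its lowest located minimum at ωB97M-V/def2-TZVP//B3LYP-D3(BJ)/def2-SVP in the gas phase of the acetyl(methyl)amino member lies 5.2 kcal/mol above that of the methoxy member.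

Now the two transition states, bond by bond. Bond orders are Wiberg bond orders in the IAO basis and charges are IAO charges, at B3LYP-D3(BJ)/def2-SVP. The transition state is central in both members. The varied group stands on C7, bonded to C2, and the bond to ask about is C2-S5; the carbon at the opposite end, C1, deserves a look as well. The two members are about the same in the share of its change in bond order that C2-S5 has made and the charge on C1, all at the transition state. Now C1-S5, the bond on the side of C6. The share of its change in bond order that C1-S5 has made at the transition state of the methoxy member, 57%, is smaller than that at the transition state of the acetyl(methyl)amino member, 63%. Inside the acetyl(methyl)amino member, the two breaking bonds can be set against each other: at the transition state of the acetyl(methyl)amino member, C2-S5 is less advanced than C1-S5. The atom both bonds share is S5, which leaves as part of sulfur dioxide. The charge on S5 at the transition state of the methoxy member, 1.56 e, is more positive than that at the transition state of the acetyl(methyl)amino member, 1.52 e.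

Where does the step end, once the diene and sulfur dioxide have parted? The reaction energy in electronic energy between the separate, relaxed molecules of the two sides at ωB97M-V/def2-TZVP//B3LYP-D3(BJ)/def2-SVP in the gas phase for the acetyl(methyl)amino member, 18.3 kcal/mol, is higher than that for the methoxy member, 14.5 kcal/mol. For a second look at the barriers, the barrier in electronic energy above the reactant at its lowest located minimum at B3LYP-D3(BJ)/def2-SVP in the gas phase for the acetyl(methyl)amino member, 22.8 kcal/mol, is higher than that for the methoxy member, 17.9 kcal/mol.

Back to the carbon next to the varied group. The charge on C2 at the transition state of the acetyl(methyl)amino member, -0.38 e, is more positive than that at the transition state of the methoxy member, -0.42 e. Does the charge on C2 go along with the barrier here?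

In this pair the lower barrier in electronic energy above the reactant at its lowest located minimum at ωB97M-V/def2-TZVP//B3LYP-D3(BJ)/def2-SVP in the gas phase goes with the more negative charge on C2 at the transition state.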